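Let us put the step on the board and read it slowly: `CCC(=O)[N-:7][N+:6](C)=[CH2:8].CC[C:4]#[CH:2]>>CCC(=O)[N:7]1[N:6](C)[CH2:8][CH:2]=[C:4]1CC`.

On the left stand two partners. In the first, N7 carries a formal negative charge and a carbonyl group with an ethyl chain behind it. Next to it stands N6, with a formal positive charge and a methyl group, and N6 is double-bonded to C8, a bare methylene end. In the second partner, C2 and C4 are the two carbons of a triple bond: C2 is the terminal carbon with its one hydrogen, and C4 bears an ethyl group.

The step drawn here, read from left to right, is a 1,3-dipolar cycloaddition of an azomethine imine to an alkyne.

Two bonds form: C8-C2 joins the methylene end to the terminal carbon, and N7-C4 joins the nitrogen with the carbonyl group to the carbon with the ethyl group. C8-N6 drops to a single bond, and in the drawing C2-C4 goes from a triple bond to a double bond. The drawn product holds a five-membered ring with one double bond in it.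

Let us fix our terms for what comes. What follows is electronic energy at B3LYP-D3(BJ)/def2-SVP in the gas phase, with each barrier counted from the complex of the two partners, wherever nothing else is named. Likewise, by bond order is meant the Wiberg bond order in the IAO basis.

With C8-C2 and N7-C4 both on the board, do they change together, or one after the other? Along the path C8-C2 changes before N7-C4. The path runs in one stage.

Where on the path does the transition state lie? The transition state lies at 26% of the stretch of the path in which the bonds change. There we look at the distances C8-C2 and N7-C4. 26% into the stretch of the path in which the bonds change, the electronic energy at B3LYP-D3(BJ)/def2-SVP in the gas phase stands at 13.1 kcal/mol above the complex of the two partners; C8-C2 is 2.12 Å long (bond order 0.36), N7-C4 is 2.51 Å long (0.18).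

Which of the two new bonds has come further at that point? C8-C2 is further along than N7-C4 at the transition state.

And how far have the bond changes come there? Judged by how far the bond changes have come at the transition state, 27% on average (under 40% early, over 60% late), the transition state is early; the per cent of the stretch says where it lies on the way, which is another measure.

How high is the climb to this point? The climb comes out as a 13.1 kcal/mol barrier at B3LYP-D3(BJ)/def2-SVP in the gas phase, in electronic energy, above the complex of the two partners. Beside it stands a 15.7 kcal/mol barrier at ωB97M-V/def2-TZVP//B3LYP-D3(BJ)/def2-SVP in the gas phase, in electronic energy, above the complex of the two partners.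

Where along the stretch does each new bond reach its midpoint? C8-C2 is half changed at 32% of the stretch of the path in which the bonds change, and N7-C4 is half changed at 53% of that stretch.

We stay with C8 and C2, and with N7 and C4, towards the close of the stretch. 99% into the stretch of the path in which the bonds change, the electronic energy at B3LYP-D3(BJ)/def2-SVP in the gas phase stands at 41.8 kcal/mol below the complex of the two partners; C8-C2 is 1.52 Å long (bond order 1.01), N7-C4 is 1.48 Å long (0.96). The point at 99% of that stretch is not the path's end: its energy stands 10.6 kcal/mol above the minimum at the product end of the path. The calculation gives a reaction energy of -52.4 kcal/mol at B3LYP-D3(BJ)/def2-SVP in the gas phase, in electronic energy, between the minima at the two ends of the path.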